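Notes to self on this pair, drawings open. Formyl member: `C[C@@:8]12C[C@](C)(C=O)[C@@H:3]([CH:7]=[N:1]1)[N:9]=[N:6]2`. Ethyl member: `CC[C@@]1(C)C[C@:8]2(C)[N:1]=[CH:7][C@H:3]1[N:9]=[N:6]2`. Both share one bicycle. The two nitrogens N6 and N9 form a bridge between C8 and C3. C8 carries a methyl group and is also bonded to N1 and to a ring methylene. C3 carries one hydrogen and is also bonded to C7 and to a quaternary ring carbon. That quaternary carbon is the place to look: it bears a methyl group in both members, and beside it a formyl group in one and an ethyl group in the other. The varied group stands next to C3, on a carbon that makes and breaks no bond in this step.

The reaction with its labels, formyl member shown: `C[C@]1(C=O)C[C@:8]2(C)[N:1]=[CH:7][C@H:3]1[N:9]=[N:6]2>>C[C@]1(C=O)C[C:8](C)=[N:1][CH:7]=[CH:3]1.[N:9]#[N:6]`. The ethyl member carries the same labels. C8-N6 and N9-C3 break, and N6-N9 rises to a triple bond as dinitrogen leaves. C8-N1 rises to a double bond, C3-C7 rises to a double bond, and C7-N1 drops to a single bond. A six-membered ring stays behind, with the quaternary carbon and its two groups untouched.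

What does the varied group do from its seat next to C3? The forecaster reasoned that the group could act only through the sigma bond to C3 and through space. The forecaster expected the ethyl group to donate a little into the p orbital emerging at C3 and to ease the departure of N9. The forecaster argued that a formyl group would make the same sigma bond a poorer donor and would leave C3 less able to let go of N9. It also thought that a weak contact between the carbonyl oxygen and N9 in the reactant would be lost as N9 departs. The forecaster concluded that these effects would all point one way and that the ethyl member would have the lower barrier. It guessed a size for the gap as well.

Barriers are counted from the reactant at its lowest located minimum; unless something else is named they are given in electronic energy, in the gas phase, at ωB97M-V/def2-TZVP//B3LYP-D3(BJ)/def2-SVP. Now the order of the two members: the blind forecast that the ethyl member would have the lower barrier does not hold: the barrier in electronic energy above the reactant at its lowest located minimum at ωB97M-V/def2-TZVP//B3LYP-D3(BJ)/def2-SVP in the gas phase for the ethyl member, 11.5 kcal/mol, is higher than that for the formyl member, 10.2 kcal/mol. And the gap in figures: the barrier in electronic energy above the reactant at its lowest located minimum at ωB97M-V/def2-TZVP//B3LYP-D3(BJ)/def2-SVP in the gas phase of the ethyl member lies 1.3 kcal/mol above that of the formyl member. The blind forecast of 1.2 kcal/mol for the gap by which the ethyl member would lie below the other, both barriers taken in electronic energy above the reactant at its lowest located minimum at ωB97M-V/def2-TZVP//B3LYP-D3(BJ)/def2-SVP in the gas phase, came out 2.5 kcal/mol too large.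

Next, the saddle points, one bond at a time. By bond order is meant the Wiberg bond order in the IAO basis, at B3LYP-D3(BJ)/def2-SVP. The varied group stands next to C3. The bond to look at is N9-C3, then C8-N6 at the other bridgehead. Taking the pair in series order, at the transition state of the formyl member, N9-C3 and C8-N6 are about equally far along. Turning to the other member, C8-N6 and N9-C3 are about equally far along at the transition state of the ethyl member. Set side by side, the two members are about the same in the mean share of their change in bond order that the two breaking bonds have made, the share of its change in bond order that C8-N6 has made, the share of its change in bond order that N9-C3 has made and the synchronicity, all at the transition state. For the place along the path, the transition state is early in both members.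

Where the step ends comes next: the reaction energy in electronic energy between the separate, relaxed molecules of the two sides at ωB97M-V/def2-TZVP//B3LYP-D3(BJ)/def2-SVP in the gas phase for the ethyl member, -35.4 kcal/mol, is higher than that for the formyl member, -37.2 kcal/mol. To compare, the pair at the level used for the geometries: the barrier in electronic energy above the reactant at its lowest located minimum at B3LYP-D3(BJ)/def2-SVP in the gas phase for the ethyl member, 8.0 kcal/mol, is higher than that for the formyl member, 6.9 kcal/mol.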